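`COC(OC)[C:8]1=[C:1](c2ccccc2)[O:6][C:9](=[O:3])[C:4]1=[O:5]`

Take the reactant as drawn and start with what sits on each reacting atom. C1 carries a phenyl group and is bonded to the ring oxygen O6. Its neighbour C8 carries a carbon with two methoxy groups. C4 carries O5 as a ketone carbonyl, and C9, which stands between C4 and O6, carries O3 as the carbonyl of a cyclic ester. Here is the whole step, with those labels on the atoms: `COC(OC)[C:8]1=[C:1](c2ccccc2)[O:6][C:9](=[O:3])[C:4]1=[O:5]>>COC(OC)[C:8]([C:1](c1ccccc1)=[O:6])=[C:4]=[O:5].[C-:9]#[O+:3]`.

How many atoms does the ring hold? Five: C1, O6, C9, C4 and C8, with a double bond between C8 and C1.

Now compare the two sides atom by atom. What leaves? C9 and O3 stand alone on the right as carbon monoxide, so C9 has to part from both of its ring neighbours. O6-C9 breaks and C9-C4 breaks: two bonds break, and no bond forms between atoms that were unconnected. Nothing is added from outside.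

What becomes of the atoms that stay? O6-C1 rises to a double bond, which gives a benzoyl carbonyl with the phenyl group still on C1. C8-C1 drops to a single bond. C4-C8 rises to a double bond, and C4, with O5 still on it, is now the middle carbon of a ketene unit. C9-O3, a double bond in the ring, is drawn as a triple bond in carbon monoxide. Which parts stay untouched? The phenyl ring and the two methoxy groups appear unchanged on the right. One ring has become two separate molecules: an open-chain ketene with a benzoyl group and the dimethoxymethyl group on C8, and carbon monoxide.

How high is the pass that leads from the ring to these two molecules?

No structure was relaxed in a solvent: each number there rests on single points at the gas-phase geometries and is set against the gas phase; energies are electronic, at B3LYP-D3(BJ)/def2-SVP, the barrier counted from the minimum at the reactant end of the path; 0.5 kcal/mol or less counts as about the same. For this loss of carbon monoxide the calculation finds a barrier of 31.8 kcal/mol in the gas phase. Acetonitrile raises the barrier by 3.6 kcal/mol in the conductor-like model and raises it by 4.3 kcal/mol in SMD. Toluene raises the barrier by 1.9 kcal/mol in the conductor-like model and raises it by 2.7 kcal/mol in SMD. Acetonitrile leaves the barrier 1.7 kcal/mol above where toluene leaves it, both in the conductor-like model. By charge is meant the IAO charge. The labelled atoms are the ring atoms C1, C4, C8, C9 and O6 and the carbonyl oxygens O3 and O5, and at them O6-C9 and C9-C4 break, O6-C1 and C4-C8 each rise to a double bond, C8-C1 drops to a single bond, and C9-O3 ends as the triple bond of carbon monoxide. The labelled atoms bear about as much charge, whatever its sign, at the transition state as at the reactant end of the path. In every 100 steps computed alike whose labelled atoms bear about as much charge, signs aside, at the transition state, acetonitrile in the conductor-like model lowers the barrier in 46, raises it in 18 and leaves it about the same in 36: this step belongs to the 18 with the higher barrier; in SMD acetonitrile raises this step's barrier.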